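The bonds to be made and broken are read from the labels of `CN(C)C(=O)[C:9]1=[CH:12][CH2:7][CH2:11][CH:6]=[CH:4]1.Cl[C:10]#[CH:2]>>CN(C)C(=O)[c:9]1[cH:12][cH:7][cH:11][cH:6][cH:4]1.Cl[CH:10]=[CH2:2]`: H7-C2 and H11-C10 form, H7-C7 and C11-H11 break. As drawn, from left to right, this step is a transfer of two hydrogens from a cyclohexadiene to an alkyne, drawn as one step. The cyclohexadiene is a six-membered carbocycle made up of C9, C12, C7, C11, C6 and C4. Its two drawn double bonds, C9-C12 and C6-C4, are joined through the single bond C4-C9, and a dimethylamide group stands on C9 through its carbonyl carbon. C7 and C11 are neighbouring methylene carbons, with C7 joined to C12 and C11 joined to C6; each bears two hydrogens and no other substituent. The alkyne is chloroethyne: C10 carries the chlorine, C2 carries one hydrogen, and the two are joined by a triple bond. On the product side the ring is a benzene ring, with the dimethylamide group on C9 and one hydrogen on each of the other five ring carbons. The second product is chloroethene, in which C2-C10 is a double bond. C10 there carries the chlorine and the former H11, and C2 carries the former H7 beside its original hydrogen. Both levels are run on one set of geometries, from B3LYP-D3(BJ)/def2-SVP; each reaction energy is taken between the separate, relaxed molecules of the two sides; the energies are electronic, in the gas phase. From B3LYP-D3(BJ)/def2-SVP to ωB97M-V/def2-TZVP this step's reaction energy goes from -61.1 kcal/mol to -56.9 kcal/mol: a shift of +4.2 kcal/mol. In this class, with 46 steps counted, the median shift is +4.2 kcal/mol and eight of ten fall between +3.3 kcal/mol and +5.3 kcal/mol; this step is not among those counted; it lies inside that span. For a further step of this class, the estimate of the reaction energy at ωB97M-V/def2-TZVP is the value at B3LYP-D3(BJ)/def2-SVP plus 4.2 kcal/mol, with a margin of 1.1 kcal/mol, that span's farthest reach from its median; it is the shift's spread that the margin measures: how near either level comes to the true value is another matter. Worked on this step, -61.1 kcal/mol plus 4.2 kcal/mol makes -56.9 kcal/mol: the value at ωB97M-V/def2-TZVP, to the tenth; if the 4.2 kcal/mol is left out, the gap comes to 4.2 kcal/mol.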